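Three bonds change in `c1ccc([N:2]=[C:4]=[N:8]c2ccccn2)nc1.[O:10]=[CH:6][OH:1]>>c1ccc([NH:2]/[C:4](=[N:8]/c2ccccn2)[O:10][CH:6]=[O:1])nc1`: N2-H1 forms, C4-O10 forms, and O1-H1 breaks. The step drawn here, read from left to right, is an addition of a carboxylic acid to a carbodiimide over a ring of six, giving the O-acylisourea.

Read the drawing from left to right. C4 stands between N2 and N8, and each of those two nitrogens carries a pyridine ring. The acid is the small partner, with H1 on O1 and a double bond from C6 to O10. In the product O10 sits on C4 and the former H1 sits on N2. The acid's two carbon-oxygen bonds trade places: O10-C6 drops to a single bond and C6-O1 rises to a double bond. N2-C4 drops to a single bond as well.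

All of this passes over one saddle point, and I want to know how high it stands. That raises two plain questions before anyone plans around the figure. Which kind of energy is being quoted? And where does the count begin?

For a start, unless something else is named, barriers are counted from the separated molecules and given in electronic energy, in the gas phase, at ωB97M-V/def2-TZVP//B3LYP-D3(BJ)/def2-SVP. On that footing the calculation puts the step at an 11.4 kcal/mol barrier above the separated molecules, in electronic energy at ωB97M-V/def2-TZVP//B3LYP-D3(BJ)/def2-SVP in the gas phase.

Now walk through the kinds of energy, one at a time. Next on the ladder comes a 10.0 kcal/mol barrier above the separated molecules, in electronic energy with zero-point energy at ωB97M-V/def2-TZVP//B3LYP-D3(BJ)/def2-SVP in the gas phase. Enthalpy brings a 9.6 kcal/mol barrier above the separated molecules, in enthalpy at ωB97M-V/def2-TZVP//B3LYP-D3(BJ)/def2-SVP in the gas phase. Free energy is the next rung, with a 22.0 kcal/mol barrier above the separated molecules, in free energy (harmonic, 1 atm) at ωB97M-V/def2-TZVP//B3LYP-D3(BJ)/def2-SVP in the gas phase. A different handling of the low modes gives a 22.4 kcal/mol barrier above the separated molecules, in free energy (low modes after Grimme, 1 atm) at ωB97M-V/def2-TZVP//B3LYP-D3(BJ)/def2-SVP in the gas phase.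

The standard state is the agreed concentration or pressure of each species to which a free energy is referred. Changing it gives a 20.1 kcal/mol barrier above the separated molecules, in free energy (harmonic, 1 M) at ωB97M-V/def2-TZVP//B3LYP-D3(BJ)/def2-SVP in the gas phase. With both changes in place, the figure is a 20.5 kcal/mol barrier above the separated molecules, in free energy (low modes after Grimme, 1 M) at ωB97M-V/def2-TZVP//B3LYP-D3(BJ)/def2-SVP in the gas phase.

So far the count has begun from the two molecules apart. The two partners can also meet first as a complex, and the count can begin there instead. From that complex the climb is a 17.3 kcal/mol barrier above the complex of the two partners, in electronic energy at ωB97M-V/def2-TZVP//B3LYP-D3(BJ)/def2-SVP in the gas phase. In free energy the same start gives a 16.1 kcal/mol barrier above the complex of the two partners, in free energy (low modes after Grimme, 1 M) at ωB97M-V/def2-TZVP//B3LYP-D3(BJ)/def2-SVP in the gas phase.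

The level used for the geometries has its own gap between these two starting points. Counted from the complex of the two partners the barrier in electronic energy at B3LYP-D3(BJ)/def2-SVP in the gas phase is 10.9 kcal/mol higher than counted from the separated molecules. The depth of the complex is no sharp number here: in a double-zeta basis close partners borrow each other's basis functions, and that lowers both the complex and the transition state by a few kcal/mol against the separated molecules.

That leaves the far end of the path, at the product. The calculation reports a reaction energy of -7.8 kcal/mol between the minima at the two ends of the path, in electronic energy at B3LYP-D3(BJ)/def2-SVP in the gas phase. The step closes with a reaction energy of -9.6 kcal/mol between the minima at the two ends of the path, in electronic energy at ωB97M-V/def2-TZVP//B3LYP-D3(BJ)/def2-SVP in the gas phase.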